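Start with the bonds in `C[C:3](=[CH2:1])[CH-:8][N+:9](c1ccoc1)=[CH2:5]>>C[C:3]1=[CH:8][N:9](c2ccoc2)[CH2:5][CH2:1]1`: C5-C1 forms, C3-C1 drops to a single bond, N9-C5 drops to a single bond, and C8-C3 rises to a double bond. No bond breaks. Look at the formal charges as well: N9 carries a plus, C8 carries a minus, and the product carries neither.

The step drawn here, read from left to right, is a 1,5-electrocyclisation of a C-vinyl azomethine ylide.

What do you want to know about this step? How high is its barrier? Is that one number, or several? Which kind of energy are you quoting, and where does your count begin? Take these questions in turn.

First, fix the setting. The setting, unless another is named: electronic energy, ωB97M-V/def2-TZVP//B3LYP-D3(BJ)/def2-SVP, the gas phase, with a barrier measured from the reactant at its lowest located minimum.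

How high is the saddle point? The calculation finds a 7.7 kcal/mol barrier at ωB97M-V/def2-TZVP//B3LYP-D3(BJ)/def2-SVP in the gas phase, in electronic energy, above the reactant at its lowest located minimum.

Now walk through the kinds of energy. Bring in the vibrations at their lowest level, and you have a 7.5 kcal/mol barrier at ωB97M-V/def2-TZVP//B3LYP-D3(BJ)/def2-SVP in the gas phase, in electronic energy with zero-point energy, above the reactant at its lowest located minimum. What comes next? Enthalpy brings a 7.0 kcal/mol barrier at ωB97M-V/def2-TZVP//B3LYP-D3(BJ)/def2-SVP in the gas phase, in enthalpy, above the reactant at its lowest located minimum. Then comes free energy, with an 8.2 kcal/mol barrier at ωB97M-V/def2-TZVP//B3LYP-D3(BJ)/def2-SVP in the gas phase, in free energy (harmonic, 1 atm), above the reactant at its lowest located minimum.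

What about the soft vibrations? The treatment of low modes after Grimme places each vibration's entropy between that of a harmonic oscillator and that of a free rotor, the softer the vibration the closer to the rotor, and it keeps zero-point energy and enthalpy harmonic. With that treatment you arrive at an 8.0 kcal/mol barrier at ωB97M-V/def2-TZVP//B3LYP-D3(BJ)/def2-SVP in the gas phase, in free energy (low modes after Grimme, 1 atm), above the reactant at its lowest located minimum.

A last switch remains, the standard state. The harmonic treatment now stands at an 8.2 kcal/mol barrier at ωB97M-V/def2-TZVP//B3LYP-D3(BJ)/def2-SVP in the gas phase, in free energy (harmonic, 1 M), above the reactant at its lowest located minimum. The treatment after Grimme stands at an 8.0 kcal/mol barrier at ωB97M-V/def2-TZVP//B3LYP-D3(BJ)/def2-SVP in the gas phase, in free energy (low modes after Grimme, 1 M), above the reactant at its lowest located minimum.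

Can you make the same comparison on the level used for the geometries? Yes. At B3LYP-D3(BJ)/def2-SVP in the gas phase, free energy (low modes after Grimme, 1 M) in place of electronic energy moves the barrier, counted from the reactant at its lowest located minimum, by 0.3 kcal/mol: the two values count as about the same.

Now the starting point. Where does the count begin? The step has one reactant, `C=C(C)[CH-][N+](=C)c1ccoc1`, so there are no partners to separate. Its path has an end of its own, and the count can begin there. The climb from that end comes to a 7.7 kcal/mol barrier at ωB97M-V/def2-TZVP//B3LYP-D3(BJ)/def2-SVP in the gas phase, in electronic energy, above the minimum at the reactant end of the path.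

Where does the step lead? The product is `CC1=CN(c2ccoc2)CC1`, a neutral molecule with a five-membered ring.

The step shows a -44.8 kcal/mol reaction energy at B3LYP-D3(BJ)/def2-SVP in the gas phase, in electronic energy, between the minima at the two ends of the path.

The step also shows a -49.5 kcal/mol reaction energy at ωB97M-V/def2-TZVP//B3LYP-D3(BJ)/def2-SVP in the gas phase, in electronic energy, between the minima at the two ends of the path.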